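`CCC[CH2:5][S:8][S@:1](C(C)(C)C)=[O:6]>>CCC[CH:5]=[S:8].CC(C)(C)[S:1][OH:6]`

`CC(C)(C)[S@@:1](=[O:6])[S:8][CH2:5]c1c(F)c(F)c(F)c(F)c1F>>CC(C)(C)[S:1][OH:6].Fc1c(F)c(F)c([CH:5]=[S:8])c(F)c1F`

Taken from left to right as drawn, the one reaction is a syn elimination of a thiosulfinate over five centres, giving a thiocarbonyl compound and a sulfenic acid and so is the other.

Both reactions share the same reacting frame and the same change of bonds. On the left-hand side of each stands one thiosulfinate, in which S1 carries a tert-butyl group and O6 and is joined to S8, S8 is joined to C5, and C5 carries H5. On the right-hand side of each stand two molecules, a thiocarbonyl compound and a sulfenic acid. H5-O6 is the new bond of the right-hand side. C5-H5 is gone from it, and S8-S1 is gone as well, which leaves C5 and S8 in one molecule and S1, O6 and H5 in the other. C5-S8 rises to a double bond, and S1-O6 drops to a single bond. The one group that is changed stands on C5: a propyl group in the propyl member, and in the pentafluorophenyl member a six-membered ring carrying five fluorine atoms, joined to C5 through its remaining ring carbon. C5 is itself an atom whose bonds change, and the group sits directly on it on both sides: in the thiosulfinate on the left, and in the thiocarbonyl compound on the right, where C5 is the carbon of the double bond to S8. The sulfenic acid does not hold this group and is one and the same molecule for the two members.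

One definition serves both members: right-hand side less left-hand side, taken between the separate, relaxed molecules of the two sides; two reaction energies within 1.0 kcal/mol of each other are too close to call; otherwise the more negative one is named as the lower; neither kind of energy has structures of its own: structures and harmonic frequencies are those of B3LYP-D3(BJ)/def2-SVP; what is compared throughout is the reaction energy at B3LYP-D3(BJ)/def2-SVP in the gas phase; each free energy is that of ideal gases at 1 atm and 298.15 K; both reactions split one molecule into two; the entropy gained with the new free motion enters only the free energy, with a minus sign. In electronic energy the propyl member shows a reaction energy of 18.3 kcal/mol, the pentafluorophenyl member one of 18.8 kcal/mol, 0.5 kcal/mol from each other: no lower member is named. For the reaction energy in free energy the calculation returns 4.0 kcal/mol for the propyl member and 5.2 kcal/mol for the pentafluorophenyl member: the propyl member is lower in reaction energy by 1.2 kcal/mol. The pentafluorophenyl member's reaction energy less the propyl member's equals the energy of an exchange on paper, in which the pentafluorophenyl member's reaction runs forwards and the propyl member's backwards. From electronic energy to free energy, -14.3 kcal/mol is the shift of the propyl member's reaction energy and -13.6 kcal/mol that of the pentafluorophenyl member's; the difference reads +0.5 kcal/mol in electronic energy and +1.2 kcal/mol in free energy and so changes by 0.7 kcal/mol. From 51 reactions of this class 64 pairs were formed and counted: a pair's difference changes by a median of 0.3 kcal/mol, against 13.8 kcal/mol for a reaction energy alone, both as sizes; in eight pairs out of ten the change is 0.7 kcal/mol or less; for the 52 pairs that can be ranked in electronic energy, the ranking in free energy is the same in 50, reversed in none and too close to call in 2; this pair was itself counted. Given a further pair from this class, take the difference in free energy to be its value in electronic energy: within 0.7 kcal/mol of that value eight times out of ten; of the 52 ranked pairs the ranking survives in 50; the 0.3 kcal/mol of a difference compares with 13.8 kcal/mol for a reaction energy on its own: at least double; the 0.7 kcal/mol reflects how the differences scatter, not how accurate the harmonic treatment is. In this pair the difference changes by 0.7 kcal/mol, within the rule's 0.7 kcal/mol; the call is too close in electronic energy; in free energy the lower reaction energy belongs to the propyl member.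

How often such an estimate holds was counted on some computed cases of the class; for further cases it may hold less often.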